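In `C[N-:1][N+:6]#[C:2]c1cc(F)cc(F)c1` a methyl group sits on N1, which carries the negative charge. Next to it stands N6 with the positive charge, joined by a triple bond to C2, and C2 bears a phenyl ring with two fluorine atoms on it. In `CN(C)[C:8]#[N:3]` a dimethylamino group sits on C8, and a triple bond joins C8 to N3, which bears no other group.

The reaction as drawn is `C[N-:1][N+:6]#[C:2]c1cc(F)cc(F)c1.CN(C)[C:8]#[N:3]>>CN(C)[c:8]1[n:1](C)[n:6][c:2](-c2cc(F)cc(F)c2)[n:3]1`. Two new bonds form, C2-N3 and N1-C8. The product `CN(C)[c:8]1[n:3][c:2](-c2cc(F)cc(F)c2)[n:6][n:1]1C` holds a five-membered ring. In that ring the methyl group remains on N1, the fluorinated phenyl ring on C2 and the dimethylamino group on C8, while N6 stands between N1 and C2 and N3 stands between C2 and C8. As drawn, from left to right, this step is a 1,3-dipolar cycloaddition of a nitrile imine to a cyano group.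

Energies and bond orders come next. The level is B3LYP-D3(BJ)/def2-SVP in the gas phase, the energies are given in electronic energy and a barrier is counted from the complex of the two partners, unless something else is named. The charges are IAO charges and the bond orders are of Wiberg's kind, in the IAO basis.

Where on the path does the transition state lie? The transition state lies at 18% of the stretch of the path in which the bonds change. Take the pairs C2 with N3 and N1 with C8 at that point. Once 18% of the stretch of the path in which the bonds change lies behind, the electronic energy at B3LYP-D3(BJ)/def2-SVP in the gas phase has come to 10.9 kcal/mol above the complex of the two partners; C2-N3 measures 2.00 Å (bond order 0.31), N1-C8 measures 2.69 Å (0.09).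

How high is the barrier at that point? The calculation finds a barrier that comes to 10.9 kcal/mol above the complex of the two partners, in electronic energy at B3LYP-D3(BJ)/def2-SVP in the gas phase. Beside it stands a barrier that comes to 12.6 kcal/mol above the complex of the two partners, in electronic energy at ωB97M-V/def2-TZVP//B3LYP-D3(BJ)/def2-SVP in the gas phase.

How far have the bond changes come at the transition state? Judged by how far the bond changes have come at the transition state, 16% on average (under 40% early, over 60% late), the transition state is early; the per cent of the stretch says where it lies on the way, which is another measure.

Do C2-N3 and N1-C8 change together or one after the other? Along the path C2-N3 changes before N1-C8. Each of the two bonds can also be placed on the stretch by itself. C2-N3 has made half of its change by 30% of the stretch of the path in which the bonds change, and N1-C8 has made half of its change by 72% of that stretch. In the calculation, the path runs in one stage.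

How do C2-N3 and N1-C8 stand at the middle of the stretch? Once 51% of the stretch of the path in which the bonds change lies behind, the electronic energy at B3LYP-D3(BJ)/def2-SVP in the gas phase has come to 10.8 kcal/mol below the complex of the two partners; C2-N3 measures 1.42 Å (bond order 1.05), N1-C8 measures 2.33 Å (0.34).

Once more the eye goes to C2 with N3 and N1 with C8, near the close of the stretch. Once 98% of that stretch lies behind, the energy has come to -58.4 kcal/mol; C2-N3 measures 1.37 Å (bond order 1.24), N1-C8 measures 1.51 Å (1.10).

The point at 98% of that stretch is not the path's end: its energy stands 21.2 kcal/mol above the minimum at the product end of the path. The calculation gives a reaction energy that comes to -79.6 kcal/mol between the minima at the two ends of the path, in electronic energy at B3LYP-D3(BJ)/def2-SVP in the gas phase.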